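Exam question: trace the step `CC(C)(Cl)[C:3]#[CH:1].C1CO[BH:6]O1>>CC(C)(Cl)[C:3](=[CH2:1])[B:6]1OCCO1` from the reactant end to the product end and state where its barrier stands.

Start with the alkyne `[CH:1]#[C:3]C(C)(C)Cl`. It is terminal: C1 carries one hydrogen and stands at the open end of the triple bond, and C3 stands at the inner end. Next to C3 sits a carbon that bears two methyl groups, a chlorine atom and no hydrogen. C1 has its hydrogen as its only group. The boron compound `[BH:6]1OCCO1` is a ring of five atoms: one boron, two oxygens and two methylene carbons. Both oxygens are bonded to B6, and the third group on B6 is H6, the hydrogen that moves.

Now compare the two sides of the arrow. Both sides hold the same atoms, and one molecule stands on the right. B6 ends up on C3 and H6 ends up on C1, so the boron ring sits next to the chlorine-bearing carbon and C1 becomes a methylene end. Two bonds form, C3-B6 and C1-H6, and one breaks, B6-H6. C3-C1 is drawn triple on the left and double on the right. The chlorine stays on its carbon in the drawing.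

The step drawn here, read from left to right, is a hydroboration of an alkyne by a free monomeric borane, boron and hydrogen adding to one side over four centres.

What is open is where on the path the barrier stands, how high it is and how far the bonds have come there. Here the setting, unless another is named: electronic energy, B3LYP-D3(BJ)/def2-SVP, the gas phase, with a barrier measured from the complex of the two partners. Also, by bond order is meant the Wiberg bond order in the IAO basis. The path runs in one stage.

On the way up, the atoms to look at are C3, B6, C1 and H6. The point at 24% of the stretch of the path in which the bonds change has an electronic energy at B3LYP-D3(BJ)/def2-SVP in the gas phase of 25.6 kcal/mol above the complex of the two partners, with 2.21 Å for C3-B6 (bond order 0.21), 2.19 Å for C1-H6 (0.01), 1.21 Å for B6-H6 (0.89).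

Where does the transition state lie? The transition state lies at 52% of the stretch of the path in which the bonds change.

At that place C3, B6, C1 and H6 are the atoms to read again. The point at 52% of the stretch of the path in which the bonds change has an electronic energy at B3LYP-D3(BJ)/def2-SVP in the gas phase of 34.0 kcal/mol above the complex of the two partners, with 1.81 Å for C3-B6 (bond order 0.49), 1.72 Å for C1-H6 (0.16), 1.27 Å for B6-H6 (0.67).

The point at 52% of that stretch is not the path's end: its energy stands 84.0 kcal/mol above the minimum at the product end of the path. The calculation assigns the step a -50.0 kcal/mol reaction energy at B3LYP-D3(BJ)/def2-SVP in the gas phase, in electronic energy, between the minima at the two ends of the path.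

How high is the barrier? The climb comes out as a barrier of 34.0 kcal/mol at B3LYP-D3(BJ)/def2-SVP in the gas phase, in electronic energy, above the complex of the two partners, with a barrier of 35.4 kcal/mol at ωB97M-V/def2-TZVP//B3LYP-D3(BJ)/def2-SVP in the gas phase, in electronic energy, above the complex of the two partners beside it.

How far have the bonds come at the transition state? Early or late is judged here by the bond orders: on average the three forming and breaking bonds have come 32% of their way at the transition state (early under 40%, late over 60%), which makes it early; the place on the way, in per cent of the stretch, is a second measure. C3-B6 is further along than C1-H6 at the transition state.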